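What can be read off the structures alone, before any number? The propyl member is drawn as `CCC[C:3]1=[C:6](C#N)[C:10](=[O:4])[C:2](=[O:8])[O:7]1>>CCC[C:3]([C:6](C#N)=[C:10]=[O:4])=[O:7].[C-:2]#[O+:8]`, and the phenoxy member starts from `N#C[C:6]1=[C:3](Oc2ccccc2)[O:7][C:2](=[O:8])[C:10]1=[O:4]`. Each reactant is a five-membered ring with a cyano group on C6 and carbonyl groups on C10 and C2. Two bonds break, O7-C2 and C2-C10, and C2 leaves with O8 as carbon monoxide. Along the way O7-C3 rises to a double bond, C6-C3 drops to a single bond, C10-C6 rises to a double bond and C2-O8 rises to a triple bond. The one change is the group on C3, propyl in one member and phenoxy in the other. That group stands next to a reacting atom: C3 neither gains nor loses a bond, and its neighbour O7 loses one.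

Two things are open. Does a change at this position reach the barrier at all? And if it does, what differs at the transition state, bond by bond and atom by atom?

Here the level is ωB97M-V/def2-TZVP//B3LYP-D3(BJ)/def2-SVP in the gas phase, energies are told in electronic energy and a barrier is measured from the reactant at its lowest located minimum, save where something else is named. For the barrier itself, going from the propyl member to the phenoxy member lowers the barrier in electronic energy above the reactant at its lowest located minimum at ωB97M-V/def2-TZVP//B3LYP-D3(BJ)/def2-SVP in the gas phase by 9.1 kcal/mol, from 27.0 kcal/mol to 17.9 kcal/mol.

Now each transition state has to be looked at. The charges are IAO charges and the bond orders are of Wiberg's kind, in the IAO basis, at B3LYP-D3(BJ)/def2-SVP. The bond to take up now is O7-C2, which ends at the atom beside the group. Where does it stand against C2-C10 in the phenoxy member? At the transition state of the phenoxy member, O7-C2 is further along than C2-C10. How far have the two breaking bonds come, and is that position shared? The mean share of their change in bond order that the two breaking bonds have made at the transition state of the phenoxy member, 68%, is smaller than that at the transition state of the propyl member, 75%, and the transition state is late in both members. How evenly do they change? The synchronicity at the transition state of the propyl member, 0.91, is larger than that at the transition state of the phenoxy member, 0.82.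

Where does each member end? The reaction energy in electronic energy between the separate, relaxed molecules of the two sides at ωB97M-V/def2-TZVP//B3LYP-D3(BJ)/def2-SVP in the gas phase for the phenoxy member, 6.3 kcal/mol, is lower than that for the propyl member, 15.4 kcal/mol. A sceptic also asks how the comparison of barriers looks at the level of the geometry itself. The barrier in electronic energy above the reactant at its lowest located minimum at B3LYP-D3(BJ)/def2-SVP in the gas phase for the propyl member, 28.5 kcal/mol, is higher than that for the phenoxy member, 19.0 kcal/mol.

Back at the transition state, the charges remain to be read. At C10, one end of the breaking bond C2-C10, the charge on C10 at the transition state of the phenoxy member, 0.43 e, is more negative than that at the transition state of the propyl member, 0.46 e. At C2, the atom that both breaking bonds share, the charge on C2 at the transition state of the propyl member, 0.25 e, is more negative than that at the transition state of the phenoxy member, 0.30 e. That leaves O7, the neighbour of C3: the charge on O7 at the transition state of the phenoxy member, -0.43 e, is more negative than that at the transition state of the propyl member, -0.39 e. Does the charge on O7 go along with the barrier here?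

In this pair the lower barrier in electronic energy above the reactant at its lowest located minimum at ωB97M-V/def2-TZVP//B3LYP-D3(BJ)/def2-SVP in the gas phase goes with the more negative charge on O7 at the transition state.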